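Start with what sits on the atoms that react, reading it off the drawing: `[cH:8]1[cH:7][n:1][n:4][cH:10][n:11]1.CS[CH:3]=[CH2:2]>>CS[C@@H:3]1[C@@H:7]2[CH:8]=[N:11][C@@H:10]([N:4]=[N:1]2)[CH2:2]1`. The step drawn here, read from left to right, is a Diels-Alder reaction of an azine with an alkene or allene. What do you find at the reacting atoms? On the left, `[cH:8]1[cH:7][n:1][n:4][cH:10][n:11]1` is a six-membered ring of three carbons and three nitrogens; its reacting atoms are C7 and C10, each carrying one hydrogen and standing opposite each other in the ring. Its partner `[CH2:2]=[CH:3]SC` is an alkene with two reacting atoms: C3 carries the sulfur of a methylthio group, and C2 is a methylene end. And on the right? There you have one molecule, `CS[C@H:3]1[CH2:2][C@H:10]2[N:11]=[CH:8][C@@H:7]1[N:1]=[N:4]2`, a bicycle with C7 and C10 as its bridgeheads and three bridges of two atoms each between them: N1 and N4, C8 and N11, C3 and C2. Which bonds are new? Two bonds form: C7-C3 joins one end of the alkene to the ring, and C10-C2 joins the other end. Which are gone? No bond breaks as drawn, and C3-C2 drops to a single bond. What happens inside the ring? N1-N4 rises to a double bond, and C8-N11 rises to a double bond. C7-N1, N4-C10, C8-C7 and C10-N11 each drop to a single bond. Throughout this class two molecules become one; each reaction energy is the difference between the separate, relaxed molecules of the two sides: what the product side has, less what the reactant side has; geometries, harmonic frequencies and energies are all computed at B3LYP-D3(BJ)/def2-SVP in the gas phase. In electronic energy the reaction energy is -13.1 kcal/mol, with zero-point energy -9.0 kcal/mol: this step's correction comes to +4.1 kcal/mol. Zero-point energy is what vibrations hold even at absolute zero; where two molecules join, part of their translation and rotation turns into new vibrations, which add to the product side's zero-point energy. For the 22,029 computed steps of whatever class in which two molecules become one, the largest with 28 non-hydrogen atoms, +4.5 kcal/mol is the median correction, and from +3.4 kcal/mol to +5.6 kcal/mol lie four in five; for a similar step of a class not counted here: add 4.5 kcal/mol to its electronic reaction energy; margin 1.1 kcal/mol. That count is mostly of cycloadditions, though, and a whole class of any kind can lie outside its margin. Within the class, over 586 counted steps, the correction has its median at +4.1 kcal/mol; +3.6 kcal/mol to +4.6 kcal/mol holds four of five; this step's own correction lies inside that range. To estimate the reaction energy with zero-point energy of a further step of this class, add 4.1 kcal/mol to its electronic reaction energy and allow 0.5 kcal/mol (how far that range reaches from its median); neither margin says how accurate a reaction energy is at this level: each measures the spread of the correction. Here the rule by the count of molecules yields -8.6 kcal/mol and the calculation -9.0 kcal/mol: a gap of 0.4 kcal/mol, inside that rule's margin of 1.1 kcal/mol. With the class's median, -13.1 kcal/mol plus 4.1 kcal/mol, the estimate for this step, -9.0 kcal/mol, meets the computed value to the tenth; on this step the class's rule is the closer of the two.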